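What the forecaster could see was the pair of drawn structures, the bonds that change, and the method and medium; what it could not see was any number of the calculation. The reactant is `[H]/N=[C:4](\O[C:9](=C)[CH3:1])[N:6](C)C` and the product is `[H]/N=[C:4](\O[C-:9]=C)[N+:6](C)(C)[CH3:1]`, and the product side is one molecule. Read off these drawings, a methyl group changes its partner. C1-C9 breaks, and C1-N6 forms. In the product N6 bears four carbon substituents and a formal positive charge, while C9 bears a formal negative charge. The reacting atoms at the saddle point form a ring of five atoms, made of C1, C9, the ether oxygen, C4 and N6.

From this ring the forecaster reasoned that the methyl group could not take the near-linear arrangement between its two partners that it was thought to prefer. It would have to shift sideways instead, with bending at the transferring carbon. The forecaster argued that the lone pair on N6 was shared with C4 and would make a poor nucleophile. It reasoned that C9 would be a poor site to take up negative charge, and that the gas phase would offer nothing to steady the separated charges. The forecaster mistakenly thought that the imino nitrogen and the ether oxygen might spread some positive charge (the product's quaternary N6 cannot share its charge with them by resonance), but judged that this could not make up for a bare vinyl anion. A very high barrier and a strongly uphill product were therefore expected. The forecaster concluded that the transition state would be late. It expected the breaking bond to be stretched beyond its normal value, and it expected the forming bond to be the shorter of the two.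

Now the geometry of the saddle point. The calculation gives C1-N6 at 1.98 Å and C1-C9 at 2.44 Å at the transition state. For what follows, by bond order is meant the Wiberg bond order in the IAO basis, by charge the IAO charge, at B3LYP-D3(BJ)/def2-SVP on the data set's geometries. On the two changing bonds: C1-N6 stands at 53% of its change in bond order at the transition state, and C1-C9 stands at 68% of its change in bond order. The calculation also gives a bond order of 0.95 for N6-C4. The charges there come out as -0.16 e on C9 and -0.06 e on N6.

The energies need a convention: barriers are counted from the reactant as the data set optimised it on its own; unless something else is named they are given in electronic energy, in the gas phase, at B3LYP-D3/TZVP. The RGD1 data set gives the energies, at B3LYP-D3/TZVP; ours, on the set's geometries, are the bond orders and charges, at B3LYP-D3(BJ)/def2-SVP; the set assigned the saddle point to this reaction with a trained classifier, and it reports no path followed from it at a DFT level. For the forward direction the calculation gives a barrier of 108.5 kcal/mol in electronic energy at B3LYP-D3/TZVP in the gas phase (above the reactant as the data set optimised it on its own). Between the two sides it gives a reaction energy of 80.1 kcal/mol in electronic energy at B3LYP-D3/TZVP in the gas phase (between the molecules of the two sides, each as the data set optimised it on its own). For the way back it gives a 28.4 kcal/mol reverse barrier in electronic energy at B3LYP-D3/TZVP in the gas phase (above the product as the data set optimised it on its own).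

The verdicts can be taken item by item. On the barrier: the blind forecast of 68.0 kcal/mol for the barrier in electronic energy at B3LYP-D3/TZVP in the gas phase (above the reactant as the data set optimised it on its own) lies 40.5 kcal/mol under the calculated value. On the position of the saddle point: the blind forecast that the transition state would be late holds: the transition state is late. On the forming bond: the blind forecast of 2.05 Å for C1-N6 at the transition state is 0.07 Å longer than the calculated value and counts as a hit. On the breaking bond: the forecast of 2.25 Å for C1-C9 is 0.19 Å shorter than the calculated value.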